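Read from the drawing, `C[C:5]#[N+:8][S-:7].C[C:1](C)=[CH:2]C1CC1>>C[C:5]1=[N:8][S:7][C@@H:2](C2CC2)[C:1]1(C)C` puts two methyl groups on C1, a hydrogen and a cyclopropyl ring on C2, and a methyl group on C5, the carbon end of the chain that runs through N8 to S7. Partner A is `C[C:5]#[N+:8][S-:7]`, which bears C5, S7 and N8, and partner B is `C[C:1](C)=[CH:2]C1CC1`, which bears C1 and C2. The step drawn here, read from left to right, is a 1,3-dipolar cycloaddition of a nitrile sulfide to an alkene.

Two bonds form, C5-C1 and S7-C2. C1-C2 drops to a single bond, and C5-N8, a triple bond as drawn, stands as a double bond in the product. The product carries a five-membered ring.

The forecaster reasoned that the two methyl groups on C1 would lengthen and retard C5-C1 at the transition state. It argued that the cyclopropyl group would donate mildly into the alkene and help the sulfur end engage early. The forecaster concluded that S7-C2 would be further along in bond order than C5-C1 at the transition state. It reasoned that the larger sulfur would still leave S7-C2 the longer of the two in distance. The forecaster reasoned that the high energy of the nitrile sulfide would keep the electronic part of the barrier down. It assumed that bringing two molecules together would add a cost in free energy, and that the methyl groups on C1 would add some further penalty.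

The saddle point of the calculation has 2.25 Å for C5-C1 and 2.77 Å for S7-C2 at the transition state. Concerning the carbon-carbon contact, the forecast of 2.35 Å for C5-C1 is 0.10 Å longer than the calculated value and counts as a hit. The forecast of 2.45 Å for S7-C2 is 0.32 Å shorter than the calculated value. For comparison, the path ends with C5-C1 measuring 1.54 Å at the product end of the path and S7-C2 measuring 1.86 Å.

As for how far each bond has come, by bond order is meant the Wiberg bond order in the IAO basis, by charge the IAO charge, at B3LYP-D3(BJ)/def2-SVP. The bond order of C5-C1 at the transition state, 0.28, and that of S7-C2, 0.25, are about the same. C5-C1 has covered 30% of the way to its product bond order at the transition state, and S7-C2 has covered 26% of the way to its product bond order. The blind forecast that S7-C2 would be further along than C5-C1 at the transition state stays open: the calculation does not settle it. Of the multiple bonds drawn in the reactants, the structure keeps C5-N8 with a bond order of 2.17 at the transition state and C1-C2 with a bond order of 1.55. Where, then, does this point lie between reactants and product? The saddle point is early; on average the two forming bonds stand at 28% of their change in bond order at the transition state. Along the path the bonds change in one stage, with a synchronicity of 0.93 at the transition state.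

Which way does electron density run between the partners? Partner B has given up 0.03 e of charge at the transition state, and partner A has taken up 0.03 e of charge at the transition state. The frontier orbitals of the separate partners offer a companion figure: the gap from the HOMO of partner B to the LUMO of partner A at B3LYP-D3(BJ)/def2-SVP, 5.8 eV, is smaller than the gap from the HOMO of partner A to the LUMO of partner B at B3LYP-D3(BJ)/def2-SVP, 6.4 eV.

Now the height of the step. What follows is free energy (low modes after Grimme, 1 M) at ωB97M-V/def2-TZVP on geometries from B3LYP-D3(BJ)/def2-SVP in the gas phase wherever nothing else is named, with each barrier counted from the separated molecules. The calculation gives a barrier of 25.6 kcal/mol in free energy (low modes after Grimme, 1 M) above the separated molecules at ωB97M-V/def2-TZVP//B3LYP-D3(BJ)/def2-SVP in the gas phase. The blind forecast of 21.0 kcal/mol for the barrier in free energy (low modes after Grimme, 1 M) above the separated molecules at ωB97M-V/def2-TZVP//B3LYP-D3(BJ)/def2-SVP in the gas phase lies 4.6 kcal/mol under the calculated value.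

Bending each partner into its saddle-point shape has a price: the electronic distortion energy of partner A at B3LYP-D3(BJ)/def2-SVP in the gas phase, 16.4 kcal/mol, is larger than that of partner B, 9.6 kcal/mol. Set against this stands an electronic interaction energy of -17.3 kcal/mol between the two distorted partners at the transition state at B3LYP-D3(BJ)/def2-SVP in the gas phase. At the end of the step stands a reaction energy in free energy (low modes after Grimme, 1 M) between the separate, relaxed molecules of the two sides at ωB97M-V/def2-TZVP//B3LYP-D3(BJ)/def2-SVP in the gas phase that comes to -33.2 kcal/mol.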